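`COC(=O)[N-:8]/[N+:9](C)=[N:3]/C.CC(=O)O[CH:5]=[CH2:7]>>COC(=O)[N:8]1[N:9](C)[N:3](C)[C@@H:5](OC(C)=O)[CH2:7]1`

`COC(=O)[N-:8]/[N+:9](C)=[N:3]/C.COC(=O)[CH:5]=[CH2:7]>>COC(=O)[N:8]1[N:9](C)[N:3](C)[C@H:5](C(=O)OC)[CH2:7]1`

One class holds both reactions shown: taken from left to right as drawn, either one is a 1,3-dipolar cycloaddition of an azimine to an alkene.

Both reactions share the same azimine on the left-hand side: three nitrogens in a row, N8, N9 and N3. N8 carries a methoxycarbonyl group and a formal negative charge, N9 carries a methyl group and a formal positive charge, and N3 carries a methyl group and is drawn double-bonded to N9. Note for later: the member names refer to the alkene's group, and the group on N8 is a separate one. The azimine's partner in each case is an alkene with the double bond C5-C7, where C7 is a methylene end and C5 carries one hydrogen and one substituent.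

The right-hand side of each reaction is a single molecule with a five-membered ring of N8, N9, N3, C5 and C7. Two bonds form, N3-C5 and N8-C7. C5-C7 drops to a single bond, and N3-N9 drops to a single bond. The formal charges on N8 and N9 are gone. No atoms bonded on the left-hand side are unbonded on the right-hand side.

The one group that changes sits on C5. In the acetoxy member it is an acetoxy group, joined to C5 through its ester oxygen. In the methoxycarbonyl member it is a methoxycarbonyl group, joined to C5 through its carbonyl carbon. On the left-hand side, the group stands directly on the alkene carbon C5. On the right-hand side, it stands on that same atom, now a ring carbon bonded to N3 and C7.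

The four reaction energies are electronic energies, computed for the gas phase; the structures of reactants and products were optimised once, at B3LYP-D3(BJ)/def2-SVP, and both levels use them; both reaction energies are defined alike: the difference between the separate, relaxed molecules of the two sides, with the left-hand side subtracted; reaction energies are ranked with their signs, the more negative being the lower, and not ranked at 1.0 kcal/mol or less apart.

The reaction energies at B3LYP-D3(BJ)/def2-SVP are -46.9 kcal/mol (the acetoxy member) and -40.7 kcal/mol (the methoxycarbonyl member): the acetoxy member is lower in reaction energy by 6.2 kcal/mol.

At ωB97M-V/def2-TZVP the reaction energy of the acetoxy member is -48.5 kcal/mol and that of the methoxycarbonyl member -42.6 kcal/mol: a difference of 5.9 kcal/mol, and the acetoxy member lies lower.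

The methoxycarbonyl member's reaction energy less the acetoxy member's equals the energy of an exchange on paper, in which the methoxycarbonyl member's reaction runs forwards and the acetoxy member's backwards.

As the level changes, the acetoxy member's reaction energy shifts by -1.6 kcal/mol, the methoxycarbonyl member's by -1.9 kcal/mol; the difference reads +6.2 kcal/mol at B3LYP-D3(BJ)/def2-SVP and +5.9 kcal/mol at ωB97M-V/def2-TZVP and so changes by 0.3 kcal/mol.

In this class, where 300 pairs of 222 reactions are counted, the median shift of a reaction energy is 1.4 kcal/mol in size, the median change of a difference 0.8 kcal/mol; eight in ten differences change by 1.4 kcal/mol or less; 235 pairs can be ranked at B3LYP-D3(BJ)/def2-SVP, and at ωB97M-V/def2-TZVP the ranking is unchanged in 214, reversed in none and lost, as too close, in 21; this pair is one of the pairs counted for the class.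

For one more pair from the class, take the difference as it stands at B3LYP-D3(BJ)/def2-SVP and use that value at ωB97M-V/def2-TZVP: eight pairs out of ten stay within 1.4 kcal/mol; the lower member stays the lower in 214 of 235 pairs that can be ranked; for a single reaction energy the median shift is 1.4 kcal/mol: above a difference's 0.8 kcal/mol, yet under twice that; the 1.4 kcal/mol reflects how the differences scatter, not how accurate either level is.

The rule, applied to this pair, misses by 0.3 kcal/mol, within the 1.4 kcal/mol allowed; at B3LYP-D3(BJ)/def2-SVP as at ωB97M-V/def2-TZVP, the lower reaction energy belongs to the acetoxy member.

How often such an estimate holds was counted on some computed cases of the class; for further cases it may hold less often.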